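In `C1=C[C@@H:1]([OH:4])[C@@H:7]([CH3:8])C1>>C(=C/[CH:1]=[O:4])/C[CH:7]=[CH2:8].[H][H]`, which bonds are made and broken, and how far is the barrier of this step corrected?

H8-H4 is the one bond to form, and C8-H8, C7-C1 and O4-H4 are the three to break. The class of this step gathers steps that start from one molecule, drawn from two public data sets and recomputed at one level, in each of which, as here, a hydrogen-hydrogen bond forms, a carbon-carbon bond breaks, a carbon-hydrogen bond breaks, a hydrogen-oxygen bond breaks, a carbon-carbon single bond becomes a double bond and a carbon-oxygen single bond becomes a double bond. In the steps of one class the same bonds change and the same ones share an atom; the members have at most 8 non-hydrogen atoms.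

Let us read the reactant, `[CH3:8][C@H:7]1CC=C[C@H:1]1[OH:4]`, from its drawing. It is a five-membered carbon ring with one ring double bond, and C1 and C7 are neighbours in that ring. C1 is bonded to one carbon of the ring double bond, and it bears one hydrogen and the hydroxyl group, which is O4 with H4. C7 is bonded to the ring methylene carbon, and it bears one hydrogen and the methyl group, which is C8 with H8 among its three hydrogens. At the saddle point the reacting atoms H4, O4, C1, C7, C8 and H8 form a ring of six atoms. The main product, `[CH2:8]=[CH:7]C/C=C\[CH:1]=[O:4]`, is an open chain of six carbons. C1-O4 rises to a double bond, and C1 now bears O4 and one hydrogen as the carbon of an aldehyde group. C8-C7 rises to a double bond, with C8 a terminal methylene carbon and C7 bearing one hydrogen. The second product, `[H][H]`, is dihydrogen, made of H4 and H8.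

The two barriers are taken from the minimum at the reactant end of the path; one level serves throughout, B3LYP-D3(BJ)/def2-SVP in the gas phase, for geometries and harmonic frequencies too; in this class one molecule passes through the saddle point. The energy that vibrations keep at absolute zero, the zero-point energy, differs between starting point and saddle point: that difference is added to the electronic barrier. A correction of -6.9 kcal/mol leads from this step's barrier of 75.9 kcal/mol in electronic energy to 69.0 kcal/mol with zero-point energy. Over 41 counted steps of the class: a median correction of -7.3 kcal/mol, -8.4 kcal/mol to -6.2 kcal/mol for four in five; this step's correction lies inside that range. A margin of 1.1 kcal/mol around the electronic barrier less 7.3 kcal/mol took in at least four in five of these steps: keep it for a further step. Here: 68.6 kcal/mol with the median correction, 69.0 kcal/mol by the calculation: 0.4 kcal/mol apart, inside the margin. On the same geometries the more reliable ωB97M-V/def2-TZVP gives this step an electronic barrier of 86.2 kcal/mol.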